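`[Pd+:1]<-1(<-[P:6](C)(C)CC[P:5]1(C)C)[CH2:4][CH2:3]c1c(ncc(N2C[C@@H]3[C@H](CC2)CN3)c1)Cl>>[PdH+:1]<-1<-2(<-[P:5](C)(CC[P:6]1(C)C)C)<-[CH2:4]=[CH:3]2c1c(Cl)ncc(N2CC[C@H]3[C@H](NC3)C2)c1`

Take this one from the far end of the structure, colleague. An azetidine ring is fused to a piperidine, and the piperidine nitrogen sits on a pyridine ring. That pyridine carries a chlorine on the carbon beside its ring nitrogen, and the next carbon along holds C3. C3 carries H3 and is bonded to C4, and C4 is bonded to Pd1. Arrows mark atoms through which ligands lend electrons to the metal, and neighbouring carbons with arrows are held side-on as one unit. At the start Pd1 bears bis(dimethylphosphino)ethane. The drawing leaves it out, but at the start H3 and C3 are already held by Pd1, an agostic contact. The system is a cation with one charge, treated without a counterion. As drawn, the step is a beta-hydride elimination at cationic palladium. By the drawing, Pd1-H3 forms, and C3-H3 breaks; C3 joins Pd1 as part of the bound alkene. On Pd1, C4 lies opposite P6 at the start and the former H3 opposite P5 at the end; forms with the ligands rearranged were not computed. Coordinates and energies were produced by OrbMol v2, a neural network potential.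

The forecaster had the drawing, the kind of step and a note on the starting form, and no number. The forecaster reasoned that the agostic hold had already stretched C3-H3 and brought H3 towards Pd1, leaving only a short slide of H3 onto the metal as C3 swung in. The electron-poor cation pulled hard on that bond, the forecaster judged, while the compact, donating diphosphine kept the metal rich enough to push electrons back into it, which pointed to a very small barrier. The aryl group on C3 seemed to weaken the benzylic bond and to help the product by conjugating with the new alkene, but the chlorinated pyridine made that alkene a poorer donor, its chlorine added some crowding at C3, and the bicyclic amine was judged too remote to do much beyond mild donation through the ring. A hydride facing a phosphorus looked like an unhappy pairing and the side-on alkene only a moderate hold, so the forecaster called the product slightly uphill, with a late saddle point only a little above it. A late saddle point implied Pd1-H3 almost fully formed and C3-H3 well stretched.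

Now the calculation. OrbMol v2 was fitted to ωB97M-V/def2-TZVPD; a small network trained at that level on like steps corrected its electronic energies. On to the energies. The zero is the first minimum, with gas-phase electronic energy, unless noted. The path makes a climb of 4.9 kcal/mol in electronic energy to the saddle point. The path was followed from one starting conformer. Adding heat and entropy leaves a free energy barrier of 3.4 kcal/mol at 298 K and one atmosphere (low modes after Grimme). Thermal terms were taken from the uncorrected potential. Counted from the start, the final form is 1.2 kcal/mol higher in electronic energy. In free energy at 298 K the end lies at 0.7 kcal/mol against the start. Zero-point energy is missing from the electronic energies, while a hydrogen moves in this step.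

Follow the atoms through the step. At the outset C3-H3 is 1.18 Å, at the top 1.68 Å. At the top Pd1-H3 is 1.60 Å, at the finish 1.57 Å. The angle C3-H3-Pd1 goes from 88° at the top to 68° at the finish. The carbons come next. Pd1-C3 is 2.34 Å at the outset and 2.28 Å at the top. Pd1-C4 goes from 2.03 Å through 2.14 Å at the top to 2.29 Å. At the outset C4-C3 is 1.50 Å, at the top 1.41 Å, at the finish 1.37 Å. The phosphorus contacts follow. Pd1-P6 is 2.36 Å at the outset, 2.29 Å at the top and 2.23 Å at the finish. Pd1-P5 moves from 2.24 Å at the outset to 2.32 Å at the top and to 2.36 Å at the finish.

Now the scorecard. On the barrier in electronic energy the forecaster named 5.0 kcal/mol, which is 0.1 kcal/mol too high. For the end minus the start in electronic energy the forecast stood at 3.0 kcal/mol, 1.8 kcal/mol too high. For Pd1-H3 at the saddle the guess, 1.60 Å, equals what was computed. For C3-H3 at the transition state the forecast stood at 1.50 Å, 0.18 Å too short.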